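`Cl[C:1]([CH:3]=[CH2:9])=[CH2:2].O=C1OC[CH:5]=[CH:8]1`

Before any number is quoted, what has to happen to the atoms? Two bonds form: C9-C8 closes between the terminal methylene carbon of the diene `[CH2:9]=[CH:3][C:1](=[CH2:2])Cl` and the ring carbon next to the carbonyl group of `O=C1[CH:8]=[CH:5]CO1`, and C2-C5 closes between the other methylene end and the ring carbon next to the methylene group that is bonded to oxygen. Within the diene, C3-C1 rises to a double bond, while C9-C3 drops to a single bond and C1-C2 drops to a single bond. In the lactone, C8-C5 drops to a single bond. The reacting atoms form a ring of six atoms at the transition state, which is exo, and the product is `O=C1OC[C@@H:5]2[CH2:2][C:1](Cl)=[CH:3][CH2:9][C@H:8]12`, with chlorine still on C1.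

How high is the saddle point? A sceptic asks at once: high in which kind of energy, and counted from where? A convention has to be fixed, and here energies are given in electronic energy at ωB97M-V/def2-TZVP//B3LYP-D3(BJ)/def2-SVP in the gas phase, unless something else is named, and a barrier is counted from the separated molecules. On that footing the calculation finds a barrier of 20.5 kcal/mol in electronic energy above the separated molecules at ωB97M-V/def2-TZVP//B3LYP-D3(BJ)/def2-SVP in the gas phase.

That figure knows nothing of vibrations. What does the zero-point energy do to it? Here going from electronic energy to electronic energy with zero-point energy at B3LYP-D3(BJ)/def2-SVP in the gas phase raises the barrier, counted from the separated molecules, by 1.7 kcal/mol. With that correction the saddle point stands at a barrier of 22.2 kcal/mol in electronic energy with zero-point energy above the separated molecules at ωB97M-V/def2-TZVP//B3LYP-D3(BJ)/def2-SVP in the gas phase.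

What comes with the thermal terms? For the enthalpy, going from electronic energy to enthalpy at B3LYP-D3(BJ)/def2-SVP in the gas phase raises the barrier, counted from the separated molecules, by 1.1 kcal/mol. The computed value is a barrier of 21.5 kcal/mol in enthalpy above the separated molecules at ωB97M-V/def2-TZVP//B3LYP-D3(BJ)/def2-SVP in the gas phase.

The quantity that enters a rate expression is another one again. The free energy of activation is the difference in free energy between the transition state and the chosen starting point, enthalpy and entropy both included, at a stated temperature and standard state. How does the step to it compare in size with the two before? In the harmonic treatment, going from electronic energy to free energy (harmonic, 1 atm) at B3LYP-D3(BJ)/def2-SVP in the gas phase raises the barrier, counted from the separated molecules, by 14.7 kcal/mol.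

Two conventions remain hidden in such a value. Which treatment do the low vibrational modes receive? With the other treatment the optimised structures yield a barrier of 35.7 kcal/mol in free energy (low modes after Grimme, 1 atm) above the separated molecules at ωB97M-V/def2-TZVP//B3LYP-D3(BJ)/def2-SVP in the gas phase. Which standard state is meant? At the other standard state, going from electronic energy to free energy (harmonic, 1 M) at B3LYP-D3(BJ)/def2-SVP in the gas phase raises the barrier, counted from the separated molecules, by 12.8 kcal/mol. With both changes made, the same saddle point carries a barrier of 33.8 kcal/mol in free energy (low modes after Grimme, 1 M) above the separated molecules at ωB97M-V/def2-TZVP//B3LYP-D3(BJ)/def2-SVP in the gas phase.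

And the plain harmonic figure itself, the one set against the opening number? It comes out as a barrier of 35.2 kcal/mol in free energy (harmonic, 1 atm) above the separated molecules at ωB97M-V/def2-TZVP//B3LYP-D3(BJ)/def2-SVP in the gas phase.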